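The two dienes differ at one atom. In `[CH2:9]=[CH:8][C:6](=[CH2:4])C` C6 carries a methyl group, and in `[CH2:9]=[CH:8][C:6](=[CH2:4])C1CC1` it carries a cyclopropyl group. The partner in both reactions is `[CH2:2]=[C:3](Cl)C=O`, whose C3 bears a chlorine atom and a formyl group. C6 is an inner carbon of the diene: it is bonded to C4 and C8, and it forms no new bond itself. Two bonds form, C4-C2 and C9-C3, and C6 sits next to C4. C8 stands between C6 and C9. C8-C6 rises to a double bond, while C9-C8, C6-C4 and C3-C2 drop to single bonds. In both members the reacting atoms form a ring of six atoms in an endo transition state, with the formyl group s-cis to the reacting C3-C2 double bond.

The forecaster reasoned that the group on C6 would act through the pi system of the diene. It reasoned that a cyclopropyl ring would donate electrons more strongly than a methyl group. That donation should raise the highest occupied orbital of the diene and narrow its gap to the lowest empty orbital of the dienophile. The forecaster thought that stronger conjugation in the free diene would cancel part of this gain. The forecaster expected the cyclopropyl member to have the lower barrier and guessed a size for the gap.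

Unless something else is named, an energy here is an electronic energy at ωB97M-V/def2-TZVP on geometries from B3LYP-D3(BJ)/def2-SVP in the gas phase, and a barrier is counted from the separated molecules. Now the order of the two barriers. The blind forecast that the cyclopropyl member would have the lower barrier holds: the barrier in electronic energy above the separated molecules at ωB97M-V/def2-TZVP//B3LYP-D3(BJ)/def2-SVP in the gas phase for the methyl member, 14.6 kcal/mol, is higher than that for the cyclopropyl member, 12.4 kcal/mol. The blind forecast of 1.5 kcal/mol for the gap by which the cyclopropyl member would lie below the other, both barriers taken in electronic energy above the separated molecules at ωB97M-V/def2-TZVP//B3LYP-D3(BJ)/def2-SVP in the gas phase, came out 0.7 kcal/mol too small, which counts as a hit.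

In the calculation, the barrier in electronic energy above the separated molecules at ωB97M-V/def2-TZVP//B3LYP-D3(BJ)/def2-SVP in the gas phase of the cyclopropyl member lies 2.2 kcal/mol below that of the methyl member.

How far has each new bond come at the transition state? C4 is the bonding atom next to C6. The bond to look at is C4-C2, beside C9-C3. Charges are IAO charges and bond orders are Wiberg bond orders in the IAO basis, at B3LYP-D3(BJ)/def2-SVP. C4-C2 is further along than C9-C3 at the transition state of the methyl member, and at the transition state of the cyclopropyl member, C9-C3 is less advanced than C4-C2. On the place of the saddle point along the path, the transition state is early in both members.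

Next, the charges on the four bonding atoms and the evenness of the change. The two members are about the same in the mean share of their change in bond order that the two forming bonds have made, the charge on C9, the charge on C4, the charge on C3, the charge on C2 and the synchronicity, all at the transition state.

The step ends in the rings of `C[C:6]1=[CH:8][CH2:9][C@:3](Cl)(C=O)[CH2:2][CH2:4]1` and `O=C[C@@:3]1(Cl)[CH2:9][CH:8]=[C:6](C2CC2)[CH2:4][CH2:2]1`, with the chlorine atom and the formyl group on C3. The reaction energy in electronic energy between the separate, relaxed molecules of the two sides at ωB97M-V/def2-TZVP//B3LYP-D3(BJ)/def2-SVP in the gas phase for the methyl member, -49.2 kcal/mol, and that for the cyclopropyl member, -49.7 kcal/mol, are about the same.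

The level of the geometries comes last: the barrier in electronic energy above the separated molecules at B3LYP-D3(BJ)/def2-SVP in the gas phase for the cyclopropyl member, 3.3 kcal/mol, is lower than that for the methyl member, 6.6 kcal/mol.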